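I read the drawing before anything else: `CO[B:3](OC)[C@H:5]1[CH:6]=[CH:9][CH:4]=[C:1]1c1ccncc1>>CO[B:3](OC)[C@@:1]1(c2ccncc2)[CH:5]=[CH:6][CH:9]=[CH:4]1`. B3 carries two methoxy groups and sits on C5, which also holds one hydrogen. The ring has five carbons. C1 stands next to C5 and carries the 4-pyridyl group. The other member is `CO[B:3](OC)[C@@H:5]1[CH:6]=[CH:9][CH:4]=[C:1]1F`, with fluorine on C1 in place of that group. In both, B3-C1 forms and B3-C5 breaks. The changed group stands on C1 itself, an atom that gains a bond.

What should the swap do? The forecaster reasoned that C1 would pyramidalize with boron arriving and that the pyridyl ring would lose its conjugation with the diene. It expected the aryl ring to have to make room for the boron group on the same carbon. The forecaster judged that both effects would raise the transition state. Fluorine should do the opposite. The forecaster thought its lone pairs would donate into a developing electron deficiency at C1. It reasoned that fluorine would sit more comfortably on a saturated carbon. It expected no penalty from so small an atom. The forecaster concluded that the fluoro member would have the lower barrier, and it guessed a size for the gap.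

The level is ωB97M-V/def2-TZVP//B3LYP-D3(BJ)/def2-SVP in the gas phase and the energies are given in electronic energy, unless something else is named; a barrier is counted from the reactant at its lowest located minimum. The blind forecast that the fluoro member would have the lower barrier does not hold: the barrier in electronic energy above the reactant at its lowest located minimum at ωB97M-V/def2-TZVP//B3LYP-D3(BJ)/def2-SVP in the gas phase for the fluoro member, 22.4 kcal/mol, is higher than that for the 4-pyridyl member, 20.2 kcal/mol. On the size of the gap, the blind forecast of 3.0 kcal/mol for the gap by which the fluoro member would lie below the other, both barriers taken in electronic energy above the reactant at its lowest located minimum at ωB97M-V/def2-TZVP//B3LYP-D3(BJ)/def2-SVP in the gas phase, came out 5.2 kcal/mol too large. Side by side, the barrier in electronic energy above the reactant at its lowest located minimum at ωB97M-V/def2-TZVP//B3LYP-D3(BJ)/def2-SVP in the gas phase of the fluoro member lies 2.2 kcal/mol above that of the 4-pyridyl member.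

Now I look at the transition states. The group stands on C1. The bond to ask about is B3-C1, which forms, and then B3-C5, which breaks. Boron's two contacts are what I want to see, and B3-C1 at the transition state of the 4-pyridyl member, 1.82 Å, and B3-C5, 1.85 Å, are about the same. On the other side of the pair, B3-C5 at the transition state of the fluoro member, 1.88 Å, is longer than B3-C1, 1.82 Å.

Next I ask how far each bond has come. The bond orders are of Wiberg's kind, in the IAO basis, at B3LYP-D3(BJ)/def2-SVP. Across the pair, the two members are about the same in the B3-C1 distance, the B3-C5 distance, the share of its change in bond order that B3-C1 has made and the share of its change in bond order that B3-C5 has made, all at the transition state. On position along the path, the transition state is central in both members.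

Where does the step end? The reaction energy in electronic energy between the separate, relaxed molecules of the two sides at ωB97M-V/def2-TZVP//B3LYP-D3(BJ)/def2-SVP in the gas phase for the 4-pyridyl member, 8.4 kcal/mol, and that for the fluoro member, 9.3 kcal/mol, are about the same.

One question remains: how far does the gap hang on the level? The barrier in electronic energy above the reactant at its lowest located minimum at B3LYP-D3(BJ)/def2-SVP in the gas phase for the 4-pyridyl member, 21.9 kcal/mol, and that for the fluoro member, 21.7 kcal/mol, are about the same.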